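Before any number, what do the drawn structures say? In `Cl[c:6]1o[cH:1][cH:9][cH:2]1` the chlorine sits on C6, and C6 and C1 both flank the ring oxygen of a five-membered ring. In `COC(=O)[CH:8]=[CH2:5]` the methyl ester group hangs on C8, while C5 is a plain methylene end. The product is `COC(=O)[C@H:8]1[C@H:1]2O[C@:6](Cl)([CH:2]=[CH:9]2)[CH2:5]1`. Two bonds form: C6-C5 is a new bond, and C1-C8 is a new bond. Inside the old ring, C6-C2 drops to a single bond, C9-C1 drops to a single bond, and C2-C9 rises to a double bond. In the alkene partner, C5-C8 drops to a single bond. At the saddle point the reacting atoms form a ring of six atoms, and its shape is exo, with the ester partner s-cis.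

What has to be known next? The saddle point and the minima on both sides were optimised at B3LYP-D3(BJ)/def2-SVP in the gas phase; each other level is a single point on those structures. A barrier is a barrier at some level. How much does the number for this one saddle point depend on the level named beside it? And does the reaction energy depend on it too?

A convention has to be fixed before any energy is quoted: what follows is electronic energy at B3LYP-D3(BJ)/def2-SVP in the gas phase wherever nothing else is named, with each barrier counted from the separated molecules.

The shifts come before the barriers. For the one change of level, going from B3LYP-D3(BJ)/def2-SVP to M06-2X/def2-TZVP//B3LYP-D3(BJ)/def2-SVP, in electronic energy in the gas phase, raises the barrier, counted from the separated molecules, by 4.0 kcal/mol. For the other, going from B3LYP-D3(BJ)/def2-SVP to PBE0-D3(BJ)/def2-TZVP//B3LYP-D3(BJ)/def2-SVP, in electronic energy in the gas phase, moves the barrier, counted from the separated molecules, by 0.6 kcal/mol, which counts as about the same.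

How high, then, does the saddle point stand in each case? Here the barrier in electronic energy above the separated molecules in the gas phase, always with the saddle point and the minima on both sides as optimised at B3LYP-D3(BJ)/def2-SVP, comes to 15.1 kcal/mol at B3LYP-D3(BJ)/def2-SVP, 19.1 kcal/mol at M06-2X/def2-TZVP and 14.5 kcal/mol at PBE0-D3(BJ)/def2-TZVP.

What about the energy of the whole step, in the same order of levels? The geometry's own level yields a reaction energy of -12.6 kcal/mol in electronic energy between the separate, relaxed molecules of the two sides at B3LYP-D3(BJ)/def2-SVP in the gas phase. The next single points yield a reaction energy of -13.2 kcal/mol in electronic energy between the separate, relaxed molecules of the two sides at M06-2X/def2-TZVP//B3LYP-D3(BJ)/def2-SVP in the gas phase. The remaining single points yield a reaction energy of -17.8 kcal/mol in electronic energy between the separate, relaxed molecules of the two sides at PBE0-D3(BJ)/def2-TZVP//B3LYP-D3(BJ)/def2-SVP in the gas phase.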